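`[H]/[N:7]=[CH:9]/[CH:5]([C:2]#N)[OH:4]`

Notes to self, one step. Start with the ring in which the bonds change: at the saddle point the reacting atoms form a ring of six atoms, namely C9, C2, C5, O4, H4 and N7. The reactant is `[H]/[N:7]=[CH:9]/[CH:5]([C:2]#N)[OH:4]` and the product is `N#[C:2][CH:9]([NH2:7])[CH:5]=[O:4]`.

Reading the drawn structures: C5 carries the hydroxyl group O4-H4 and the cyano group through C2, and its neighbour C9 is the imine carbon, double-bonded to N7. In the product the cyano group stands on C9 and N7 holds the former H4. So C9-C2 forms and N7-H4 forms, while C5-C2 breaks and O4-H4 breaks. C5-O4 rises to a double bond, which leaves an aldehyde at C5. C9-N7 drops to a single bond, which leaves an amino group on C9. In short, a cyano group moves from one carbon to the next one while a hydrogen goes from oxygen to nitrogen, all in the same step.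

Questions I want answered. How high is the barrier for this step? How does the number move when the energy is taken at another level on the same set of optimised structures? And which sign does the reaction energy carry at each level?

Convention before any energy: the level is B3LYP-D3(BJ)/def2-SVP in the gas phase and the energies are given in electronic energy, unless something else is named; a barrier is counted from the minimum at the reactant end of the path.

Barriers. For the three levels, the barrier in electronic energy above the minimum at the reactant end of the path in the gas phase, always with the saddle point and the minima on both sides as optimised at B3LYP-D3(BJ)/def2-SVP, comes to 35.7 kcal/mol at B3LYP-D3(BJ)/def2-SVP, 35.8 kcal/mol at B3LYP/def2-SVP and 38.5 kcal/mol at M06-2X/def2-TZVP.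

Reaction energies, product end against reactant end. With the geometry's own level the step has a reaction energy in electronic energy between the minima at the two ends of the path at B3LYP-D3(BJ)/def2-SVP in the gas phase that comes to -4.8 kcal/mol. Next in line comes a reaction energy in electronic energy between the minima at the two ends of the path at B3LYP/def2-SVP//B3LYP-D3(BJ)/def2-SVP in the gas phase that comes to -4.6 kcal/mol. The third level yields a reaction energy in electronic energy between the minima at the two ends of the path at M06-2X/def2-TZVP//B3LYP-D3(BJ)/def2-SVP in the gas phase that comes to -3.5 kcal/mol.

Now the shifts of the barrier against the geometry's own level, same order of levels. As computed, going from B3LYP-D3(BJ)/def2-SVP to B3LYP/def2-SVP//B3LYP-D3(BJ)/def2-SVP, in electronic energy in the gas phase, moves the barrier, counted from the minimum at the reactant end of the path, by 0.1 kcal/mol, which counts as about the same. For the other single point, going from B3LYP-D3(BJ)/def2-SVP to M06-2X/def2-TZVP//B3LYP-D3(BJ)/def2-SVP, in electronic energy in the gas phase, raises the barrier, counted from the minimum at the reactant end of the path, by 2.8 kcal/mol.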